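What could the forecaster see, and what not? It had the two drawn structures, the open chain `[H]/N=[C:1](/C[C:5](C)=[O:9])[NH2:8]` and the ring `[H]/N=[C:1]1/C[C:5](C)([NH2:8])[O:9]1`, together with the list of bonds that change. It had no energy, no length and no bond order. From the drawings anyone can read the following. The amino nitrogen N8 sits on C1, the carbon that also carries the imine nitrogen. A methylene group links C1 to C5, the ketone carbon that bears a methyl group and O9. In the product N8 stands on C5 and O9 is joined to C1, so a four-membered ring of C1, the methylene carbon, C5 and O9 has closed. C1-N8 breaks, C5-N8 forms, C1-O9 forms, and C5-O9 drops to a single bond.

How high would the climb be? The forecaster reasoned that all three bonds would change in a single passage, with N8 bridging C1 and C5. It expected this to be costly, since the conjugation around C1 should be lost as N8 leaves and the carbonyl double bond should be given up as O9 bends toward C1. It also thought that the orbital alignment of a nitrogen bridging two carbons across one methylene would be poor. The barrier was therefore expected to exceed that of ordinary ring closures.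

What of the geometry? The forecaster pictured C1-N8 as stretched past a normal single bond but not yet severed. It expected C5-N8 to be somewhat longer still, since C5 should only be starting to pyramidalize when the nitrogen arrives. The forecaster judged the product to be the less stable end of the step, so the transition state should lie late.

What has to be known first is the energy, and an energy needs its convention: what follows is electronic energy at M06-2X/def2-TZVP on geometries from B3LYP-D3(BJ)/def2-SVP in the gas phase wherever nothing else is named, with each barrier counted from the minimum at the reactant end of the path. The climb comes out as a 79.3 kcal/mol barrier in electronic energy above the minimum at the reactant end of the path at M06-2X/def2-TZVP//B3LYP-D3(BJ)/def2-SVP in the gas phase. The blind forecast of 58.0 kcal/mol for the barrier in electronic energy above the minimum at the reactant end of the path at M06-2X/def2-TZVP//B3LYP-D3(BJ)/def2-SVP in the gas phase lies 21.3 kcal/mol under the calculated value. Between the two minima the calculation finds a reaction energy in electronic energy between the minima at the two ends of the path at M06-2X/def2-TZVP//B3LYP-D3(BJ)/def2-SVP in the gas phase that comes to 16.3 kcal/mol.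

Is the stationary point a true saddle, and what moves in it? The optimised structure has a single imaginary frequency of 455i cm-1, and the reacting atoms form a ring of four atoms there. Within that motion, of the stretching of the three forming and breaking bonds in the imaginary mode, C1-N8 makes up 54%, while of the stretching of the three forming and breaking bonds in the imaginary mode, C5-N8 makes up 8%.

Now the lengths, bond by bond. The departing bond starts with C1-N8 measuring 1.38 Å at the reactant end of the path and the saddle point shows C1-N8 measuring 1.94 Å at the transition state. On this bond, the forecast of 1.95 Å for C1-N8 is 0.01 Å longer than the calculated value and counts as a hit. For the new bond to nitrogen the computed geometry has C5-N8 measuring 1.55 Å, to be set beside C5-N8 measuring 1.43 Å at the product end of the path. The blind forecast of 2.05 Å for C5-N8 at the transition state is 0.50 Å longer than the calculated value. The ring-closing contact remains, with C1-O9 measuring 2.11 Å.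

How far has each bond come? A length alone does not say that, and the counting needs its definition: bond orders are Wiberg bond orders in the IAO basis and charges are IAO charges, at B3LYP-D3(BJ)/def2-SVP. By this count C5-N8 stands at 78% of its change in bond order at the transition state, and C1-N8 stands at 63% of its change in bond order. For the bond to oxygen, C1-O9 stands at 27% of its change in bond order, and along the path C1-O9 lags behind C5-N8. Does oxygen carry charge meanwhile? The atom goes from O9 with a charge of -0.41 e at the reactant end of the path to O9 with a charge of -0.65 e at the transition state. Over the whole set, the three forming and breaking bonds have made 56% of their change in bond order on average. As to where the saddle lies on the path, the blind forecast that the transition state would be late does not hold: the saddle point is central.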